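`CC(=O)[C:1]1=[C:6](Cl)[C:2](=[O:9])[C:5](=[O:3])[O:10]1`

Read from the drawing, the ring carries an acetyl group on C1 and a chlorine on C6, while its two remaining carbons each bear a carbonyl oxygen, O9 on C2 and O3 on C5. The reaction as drawn is `CC(=O)[C:1]1=[C:6](Cl)[C:2](=[O:9])[C:5](=[O:3])[O:10]1>>CC(=O)[C:1]([C:6](Cl)=[C:2]=[O:9])=[O:10].[C-:5]#[O+:3]`. As drawn, from left to right, this step is a loss of carbon monoxide from a furan-2,3-dione to an alpha-oxoketene.

The reactant, `CC(=O)[C:1]1=[C:6](Cl)[C:2](=[O:9])[C:5](=[O:3])[O:10]1`, is a ring of five atoms: C1, C6, C2, C5 and the ring oxygen O10. C1 and C6 are joined by the one carbon-carbon double bond of the ring. C1 is bonded to O10 and holds the acetyl group outside the ring. C2 and C5 are neighbours, which places two carbonyl groups side by side, and C5 closes the ring through its bond to O10. No ring atom carries a hydrogen; the hydrogens all belong to the methyl group of the acetyl substituent. The reactant as drawn has no formal charges.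

Two bonds break, and both are bonds of C5: O10-C5 and C5-C2. No new bond forms between atoms that were unconnected. C5 departs with O3 as carbon monoxide, `[C-:5]#[O+:3]`, drawn with a negative formal charge on C5 and a positive one on O3, and C5-O3 rises to a triple bond. O10-C1 rises to a double bond. C6-C1 drops to a single bond, and C2-C6 rises to a double bond. C2-O9 is drawn double on both sides of the arrow. The organic product, `CC(=O)[C:1](=[O:10])[C:6](Cl)=[C:2]=[O:9]`, is an open chain: C1 now bears O10 as a ketone oxygen next to the acetyl carbonyl, and C6 keeps its chlorine as part of the new ketene unit.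

On geometries from B3LYP-D3(BJ)/def2-SVP throughout: electronic energies in the gas phase, with barriers from the reactant at its lowest located minimum. From B3LYP/def2-SVP to B3LYP-D3(BJ)/def2-SVP this step's barrier goes from 32.1 kcal/mol to 31.5 kcal/mol: by -0.6 kcal/mol. The class's own record, 219 steps computed alike: a median move of -0.5 kcal/mol, eight of ten from -1.0 kcal/mol to -0.2 kcal/mol: this step lies inside that span. The class's median move, -0.5 kcal/mol, is small: what counts on a next step of this class computed alike is the allowance: the barrier at B3LYP/def2-SVP with the median added came within 0.5 kcal/mol of the barrier at B3LYP-D3(BJ)/def2-SVP in eight of ten or more of these steps. On this step itself 32.1 kcal/mol with the median added gives 31.6 kcal/mol, 0.1 kcal/mol from the 31.5 kcal/mol at B3LYP-D3(BJ)/def2-SVP: within that allowance.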